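`Br[c:5]1[cH:6][cH:3]o[cH:4]1.C[C:8](c1ncco1)=[S:2]`

Bromine sits on C5 of the furan `Br[c:5]1[cH:6][cH:3]o[cH:4]1`, directly next to the reacting ring carbon C4, and the other reacting ring carbon, C3, bears a hydrogen and is bonded to C6, which also bears a hydrogen. The thioketone `C[C:8](c1ncco1)=[S:2]` carries a methyl group and an oxazole ring on C8, the oxazole being attached through the carbon between its nitrogen and oxygen, and C8 is double-bonded to the sulfur S2. The product side is the single molecule `C[C@@:8]1(c2ncco2)[C@@H:4]2O[C@@H:3]([CH:6]=[C:5]2Br)[S:2]1`. As drawn, from left to right, this step is a hetero-Diels-Alder reaction of a diene with a thiocarbonyl compound. Two bonds form: C4-C8 joins the furan carbon beside the bromine-bearing C5 to the thiocarbonyl carbon, and C3-S2 joins the other carbon attached to the furan oxygen to the sulfur. C8-S2 drops to a single bond. C4-C5 and C6-C3 each drop to a single bond, and C5-C6 rises to a double bond with the bromine on one of its ends. In the product, C4 bears a hydrogen, the oxygen, C5 and C8, while C3 bears a hydrogen, the oxygen, C6 and S2. The product is bicyclic, with one oxygen bridging a six-membered ring that contains the sulfur. Reaction energies are differences between the separate, relaxed molecules of the two sides; the geometries come from B3LYP-D3(BJ)/def2-SVP and stay the same at both levels; the comparison is of electronic energies in the gas phase. For this step the calculation gives a reaction energy of -7.2 kcal/mol at B3LYP-D3(BJ)/def2-SVP and of -13.0 kcal/mol at ωB97M-V/def2-TZVP: a shift of -5.8 kcal/mol. Among the 160 steps counted for this class, the median shift is -3.8 kcal/mol, with eight of ten between -5.9 kcal/mol and -1.6 kcal/mol; not among those counted, this step lies inside that span. With a further step of this class in hand, its reaction energy at B3LYP-D3(BJ)/def2-SVP less 3.8 kcal/mol stands for the one at ωB97M-V/def2-TZVP; 2.2 kcal/mol is the margin, as far as that span reaches from the median; the margin is on the shift between the two levels alone, not on how accurate either level is; in this class the margin exceeds half of the median shift (2.2 kcal/mol against 3.8 kcal/mol): eight of ten counted steps shift the same way, by anything from -5.9 kcal/mol to -1.6 kcal/mol, so the rule gives the direction rather than the size. Worked on this step, -7.2 kcal/mol less 3.8 kcal/mol makes -11.0 kcal/mol, against -13.0 kcal/mol at ωB97M-V/def2-TZVP; the difference, 2.0 kcal/mol, is inside the margin; without the median shift the two values lie 5.8 kcal/mol apart.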